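I start with what is drawn. In `COC=[C:3]=[O:4]` a methoxy group sits on the carbon next to C3, and that carbon carries one hydrogen. C3 stands between that carbon and O4, and C3 is double-bonded to O4. In `C[C:2](F)=[C:6]=O` C2 bears a methyl group and a fluorine. C2 is double-bonded to C6, and C6 holds its own oxygen.

Now the other side of the arrow. `CO/C=[C:3]1/[O:4][C:6](=O)[C@@:2]1(C)F` has a four-membered ring. Its ring atoms are C2, C3, O4 and C6. In that ring C2 holds the methyl group and the fluorine. C3 keeps a double bond outside the ring to the carbon with the methoxy group, and C6 keeps its oxygen as a carbonyl. I commit to this reading: two bonds form, C2-C3 and C6-O4. C2-C6 drops to a single bond, and so does C3-O4. Each ketene gives one double bond to the new ring.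

The step drawn here, read from left to right, is a [2+2] cycloaddition of two ketenes to a 4-alkylidene beta-lactone (the diketene type).

What would one expect from these structures? The forecaster reasoned that the methyl group and the fluorine would leave C2 a competent nucleophile. It expected C3 to be the electrophilic site. The forecaster pictured C2 attacking C3 first and pushing electron density onto O4. That attack should leave a positive center on C6. It expected O4 to close onto C6 only on the downhill side of one saddle. The forecaster expected that path to run in two stages. The forecaster judged the transition state central because it pictured one bond well formed and the other just begun as a midway point. It reasoned that the groups on the ketenes would moderate the barrier through a polar transition state. It guessed one value for that barrier.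

Now I follow the path myself. The level is B3LYP-D3(BJ)/def2-SVP in the gas phase and the energies are given in electronic energy, unless something else is named; a barrier is counted from the complex of the two partners. By bond order is meant the Wiberg bond order in the IAO basis, by charge the IAO charge.

I watch the two new contacts on the climb, C2-C3 and C6-O4. In the calculation, at 25% of the stretch of the path in which the bonds change the electronic energy at B3LYP-D3(BJ)/def2-SVP in the gas phase is 14.3 kcal/mol above the complex of the two partners, with C2-C3 at 2.04 Å (bond order 0.32), C6-O4 at 2.46 Å (0.09).

Where is the saddle? The transition state lies at 29% of the stretch of the path in which the bonds change. I want its height next. The calculation gives a barrier of 14.8 kcal/mol in electronic energy above the complex of the two partners at B3LYP-D3(BJ)/def2-SVP in the gas phase. Beside it stands a barrier of 14.9 kcal/mol in electronic energy above the complex of the two partners at ωB97M-V/def2-TZVP//B3LYP-D3(BJ)/def2-SVP in the gas phase. On the height: the blind forecast of 22.0 kcal/mol for the barrier in electronic energy above the complex of the two partners at B3LYP-D3(BJ)/def2-SVP in the gas phase lies 7.2 kcal/mol over the calculated value. As for where the saddle sits on the path, the blind forecast that the transition state would be central does not hold: judged by how far the bond changes have come, the transition state is early.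

Now I compare the two new bonds at that saddle. C2-C3 is further along than C6-O4 at the transition state. How do their changes spread over the stretch? C2-C3 is half changed at 34% of the stretch of the path in which the bonds change. C6-O4 is half changed at 62% of that stretch. The blind forecast that C2-C3 would change before C6-O4 along the path holds: along the path C6-O4 lags behind C2-C3.

How many stages does the path have? The forecast that the path would run in two stages does not hold: the path has a single stage.

I check the same two bonds once more. At 99% of the stretch of the path in which the bonds change the electronic energy at B3LYP-D3(BJ)/def2-SVP in the gas phase is 29.0 kcal/mol below the complex of the two partners, with C2-C3 at 1.51 Å (bond order 0.94), C6-O4 at 1.42 Å (0.93). The point at 99% of that stretch is not the path's end: its energy stands 13.3 kcal/mol above the minimum at the product end of the path. The step has a reaction energy of -42.3 kcal/mol in electronic energy between the minima at the two ends of the path at B3LYP-D3(BJ)/def2-SVP in the gas phase.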